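We start from the drawing, `CCC/[CH:8]=[S+:9]/[O-:4].CC(C)(C)[C:2]#[CH:7]>>CCC[C@H:8]1[S:9][O:4][C:2](C(C)(C)C)=[CH:7]1`. C8 carries a propyl chain and a hydrogen, and it is doubly bonded to S9, which carries O4. On the other partner, C2 bears a tert-butyl group and C7 bears a hydrogen, with a triple bond between them.

As drawn, from left to right, this step is a 1,3-dipolar cycloaddition of a sulfine (a thiocarbonyl oxide) to an alkyne.

Two bonds form, C8-C7 and O4-C2, and C8-S9 drops to a single bond. The product as drawn is a ring of five atoms, with a double bond between C2 and C7.

What can we say before any computing? The forecaster reasoned that a tert-butyl group alone on C2 would give the alkyne no strong electronic bias. It expected two features to push the barrier up. O4 would have to bond to the carbon bearing the tert-butyl group, and that should cost energy at the transition state. The forecaster argued that an alkyne should also be a stiffer partner than an alkene because its substituents would have to bend out of line while the bonds are still long.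

The forecaster expected the product to lie below the reactants, with two new sigma bonds replacing a carbon-sulfur pi bond and an alkyne pi bond. It reasoned that the charge separation of the sulfine would vanish and, probably mistakenly, that the surviving sulfur-oxygen link would carry no penalty; though drawn single on both sides, that bond is weaker in the ring than in the sulfine. It judged that the tert-butyl group beside the ring oxygen would trim this energy slightly.

For the energies we now turn to the calculation: unless something else is named, an energy here is an electronic energy at ωB97M-V/def2-TZVP on geometries from B3LYP-D3(BJ)/def2-SVP in the gas phase, and a barrier is counted from the separated molecules. The saddle point lies at a barrier of 19.7 kcal/mol in electronic energy above the separated molecules at ωB97M-V/def2-TZVP//B3LYP-D3(BJ)/def2-SVP in the gas phase. On the height of the climb, the blind forecast of 24.0 kcal/mol for the barrier in electronic energy above the separated molecules at ωB97M-V/def2-TZVP//B3LYP-D3(BJ)/def2-SVP in the gas phase was 4.3 kcal/mol too high.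

Let us keep the structures and change the method applied to them: with the saddle point and the minima on both sides kept as optimised at B3LYP-D3(BJ)/def2-SVP, the barrier in electronic energy above the separated molecules in the gas phase comes to 8.8 kcal/mol at B3LYP-D3(BJ)/def2-SVP, 8.8 kcal/mol at B3LYP-D3(BJ)/6-31G(d), 22.2 kcal/mol at ωB97X-D/def2-TZVP and 19.7 kcal/mol at ωB97M-V/def2-TZVP. Set against the geometry's own level, in electronic energy in the gas phase, the change from B3LYP-D3(BJ)/def2-SVP to B3LYP-D3(BJ)/6-31G(d)//B3LYP-D3(BJ)/def2-SVP moves the barrier, counted from the separated molecules, by 0.0 kcal/mol, which counts as about the same. In electronic energy in the gas phase, the change from B3LYP-D3(BJ)/def2-SVP to ωB97X-D/def2-TZVP//B3LYP-D3(BJ)/def2-SVP raises the barrier, counted from the separated molecules, by 13.4 kcal/mol.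

Last comes where the step leads. We get a -59.5 kcal/mol reaction energy in electronic energy between the minima at the two ends of the path at B3LYP-D3(BJ)/def2-SVP in the gas phase. The path ends with a -50.4 kcal/mol reaction energy in electronic energy between the minima at the two ends of the path at ωB97M-V/def2-TZVP//B3LYP-D3(BJ)/def2-SVP in the gas phase. The calculation also has a -54.3 kcal/mol reaction energy in electronic energy between the separate, relaxed molecules of the two sides at ωB97M-V/def2-TZVP//B3LYP-D3(BJ)/def2-SVP in the gas phase. The blind forecast of -42.0 kcal/mol for the reaction energy in electronic energy between the separate, relaxed molecules of the two sides at ωB97M-V/def2-TZVP//B3LYP-D3(BJ)/def2-SVP in the gas phase was 12.3 kcal/mol too high.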